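`[H]/N=[CH:9]\[NH:4]O.N/[CH:6]=[CH:2]\N`

Student: How does the enediamine carbon-carbon double bond insert into the N4-C9 bond, and what does each bond do on the way?

Start with what the drawings show. In `[H]/N=[CH:9]\[NH:4]O` the carbon C9 carries one hydrogen, is doubly bonded to an imine nitrogen and singly bonded to N4, and N4 bears a hydrogen and a hydroxyl group. In `N/[CH:6]=[CH:2]\N` the carbons C2 and C6 share a double bond, and each holds an amino group and a hydrogen. The product is `[H]/N=[CH:9]\[CH:2](N)[CH:6](N)[NH:4]O`. Reading one side against the other, C9-C2 forms, N4-C6 forms, N4-C9 breaks, and C2-C6 drops to a single bond. The reacting atoms C9, C2, C6 and N4 make a ring of four atoms at the transition state.

What would someone anticipate from these drawings alone? The forecaster reasoned that the two amino groups make the alkene carbons nucleophilic. It reasoned that C9 should be the electrophilic site. The opening event was therefore expected to be attack of C2 on C9, and the forecaster thought that C6 would take on cationic character supported by its own amino group. The forecaster pictured N4 leaving C9 only afterwards, and it thought N4 would then close onto C6. One transition state was expected, but with the path running in two stages, carbon-carbon bonding and then the migration of nitrogen. The forecaster judged that charge separation and the four-membered arrangement should make the barrier costly. The transition state was expected to be central.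

Now to the path itself. Two conventions apply to everything below: barriers are counted from the complex of the two partners; unless something else is named they are given in electronic energy, in the gas phase, at B3LYP-D3(BJ)/def2-SVP. Also, charges are IAO charges and bond orders are Wiberg bond orders in the IAO basis.

Look at the carbon-carbon contact on the way up and set it beside the two bonds at N4: 25% into the stretch of the path in which the bonds change, the electronic energy at B3LYP-D3(BJ)/def2-SVP in the gas phase stands at 51.1 kcal/mol above the complex of the two partners; C9-C2 is 1.94 Å long (bond order 0.37), N4-C6 is 2.33 Å long (0.08), N4-C9 is 1.49 Å long (0.93).

Where is the top of the profile? The calculation places it where the transition state lies at 43% of the stretch of the path in which the bonds change. The climb to that point comes out as a barrier of 60.1 kcal/mol in electronic energy above the complex of the two partners at B3LYP-D3(BJ)/def2-SVP in the gas phase. A single-point energy on the same geometries yields a barrier of 56.5 kcal/mol in electronic energy above the complex of the two partners at ωB97M-V/def2-TZVP//B3LYP-D3(BJ)/def2-SVP in the gas phase. On the height, the blind forecast of 38.0 kcal/mol for the barrier in electronic energy above the complex of the two partners at B3LYP-D3(BJ)/def2-SVP in the gas phase came out 22.1 kcal/mol too low. Regarding the place of the saddle point: the blind forecast that the transition state would be central holds: judged by how far the bond changes have come, the transition state is central.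

Next, look at where N4 is attached at the end of the stretch, and at its old link to C9: 100% into the stretch of the path in which the bonds change, the electronic energy at B3LYP-D3(BJ)/def2-SVP in the gas phase stands at 17.0 kcal/mol above the complex of the two partners; C9-C2 is 1.55 Å long (bond order 0.95), N4-C6 is 1.48 Å long (0.94), N4-C9 is 2.21 Å long (0.10).

Do the two new bonds change one by one? The blind forecast that C9-C2 would change before N4-C6 along the path holds: along the path C9-C2 changes before N4-C6. The bond that has to go can be placed against the carbon-carbon bond as well: along the path N4-C9 lags behind C9-C2. As to the form of the whole path, the blind forecast that the path would run in two stages does not hold: the path runs in one stage.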